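Start with the alkene, `C[C:1](c1cc(F)cc(F)c1)=[CH2:3]`: C1 carries a methyl group and an aryl ring with a fluorine at each meta position, and C3 is a bare methylene end. The two ends of the double bond are unlike, with both substituents on C1 and none on C3. The partner is peracetic acid, `C[C:5](=[O:8])[O:9][OH:7]`: C5 carries a methyl group and the carbonyl oxygen O8, and its other oxygen, O9, is tied to O7, which holds the hydrogen H7. On the other side stand the epoxide `C[C@:1]1(c2cc(F)cc(F)c2)[CH2:3][O:7]1` and acetic acid `C[C:5]([OH:8])=[O:9]`.

The step drawn here, read from left to right, is an epoxidation of an alkene by a peracid (the Prilezhaev reaction).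

O7 is the atom that passes from the peracid to the alkene. The O7-O9 bond breaks, C3-O7 and C1-O7 are the new bonds, and C3-C1 drops to a single bond. The ring of the epoxide has three members: C1, C3 and O7. In the epoxide, C1 holds four different groups, namely the methyl group, the aryl ring, C3 and O7, and it is drawn as one of the two mirror forms. H7 passes as well: O7-H7 is lost and H7-O8 forms, on the oxygen that was the carbonyl oxygen of the peracid. C5-O8 drops to a single bond and O9-C5 rises to a double bond. In acetic acid, then, O8 is the hydroxyl oxygen and O9 the carbonyl oxygen, the reverse of their roles at C5 in the peracid.

Each reaction energy is taken between the separate, relaxed molecules of the two sides; electronic energies in the gas phase are used throughout; both levels are run on one set of geometries, from B3LYP-D3(BJ)/def2-SVP. This step's reaction energy is -48.4 kcal/mol at B3LYP-D3(BJ)/def2-SVP and -50.6 kcal/mol at ωB97M-V/def2-TZVP; the shift is -2.2 kcal/mol. Among the 503 steps counted for this class, the shift has a median of -2.0 kcal/mol, eight of ten from -2.8 kcal/mol to -1.4 kcal/mol; this step, one of those counted, lies inside that span. With a further step of this class in hand, the class's rule gives that step's reaction energy at ωB97M-V/def2-TZVP as the one at B3LYP-D3(BJ)/def2-SVP less 2.0 kcal/mol, allowing 0.8 kcal/mol, as far as that span reaches from the median; it is the shift's spread that the margin measures: how near either level comes to the true value is another matter. This step by the rule: -48.4 kcal/mol less 2.0 kcal/mol comes to -50.4 kcal/mol; the value computed at ωB97M-V/def2-TZVP is -50.6 kcal/mol; the two values lie 0.2 kcal/mol apart, inside the margin.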